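`C/[C:2](=[N:6]/[CH:4]=O)[OH:5]`

Three bonds carry this step, and I name them before anything else. C4-O5 forms. C4-N6 breaks. C2-O5 breaks. That is the whole ledger of made and broken bonds.

I start from `C/[C:2](=[N:6]/[CH:4]=O)[OH:5]`. C2 holds a methyl group, the hydroxyl oxygen O5, and a double bond to N6. N6 carries the formyl carbon C4. I walk round: C2 to O5, C2 to N6, N6 to C4. O5 and C4 are the two ends of that chain.

Now I let O5 reach across to C4. The hydroxyl group goes to the formyl carbon, and that gives `O=CO`. What remains is the methyl group, C2 and N6, and that is `C[C:2]#[N:6]`. In the drawn structures C2-N6 goes from a double bond to a triple bond. One molecule becomes two.

What does the saddle point look like? The reacting atoms are C2, O5, C4 and N6. At the saddle point they form a ring of four atoms. I commit to that shape and move on.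

The questions are now about energy. How high is the barrier for passing through this ring? And how does that number look when other levels are applied to the same structures? The saddle point and the minima on both sides were optimised once, and every other level is a single point on them.

I fix the convention before any number: the level is B3LYP-D3(BJ)/def2-SVP in the gas phase and the energies are given in electronic energy, unless something else is named; a barrier is counted from the minimum at the reactant end of the path.

I begin with the geometry's own level, where the calculation gives a 72.2 kcal/mol barrier in electronic energy above the minimum at the reactant end of the path at B3LYP-D3(BJ)/def2-SVP in the gas phase. Next I take away the dispersion term and keep everything else, and I find a 72.0 kcal/mol barrier in electronic energy above the minimum at the reactant end of the path at B3LYP/def2-SVP//B3LYP-D3(BJ)/def2-SVP in the gas phase. Then comes the next level by name, which yields a 69.9 kcal/mol barrier in electronic energy above the minimum at the reactant end of the path at M06-2X/def2-TZVP//B3LYP-D3(BJ)/def2-SVP in the gas phase. The fourth level completes the set with a 68.6 kcal/mol barrier in electronic energy above the minimum at the reactant end of the path at ωB97M-V/def2-TZVP//B3LYP-D3(BJ)/def2-SVP in the gas phase.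

The reaction energies get their own moment. Where does the product pair lie against the reactant? The geometry's own level has a reaction energy in electronic energy between the minima at the two ends of the path at B3LYP-D3(BJ)/def2-SVP in the gas phase that comes to 12.4 kcal/mol. Stripped of the dispersion term, I read a reaction energy in electronic energy between the minima at the two ends of the path at B3LYP/def2-SVP//B3LYP-D3(BJ)/def2-SVP in the gas phase that comes to 10.8 kcal/mol. The third level returns a reaction energy in electronic energy between the minima at the two ends of the path at M06-2X/def2-TZVP//B3LYP-D3(BJ)/def2-SVP in the gas phase that comes to 6.5 kcal/mol. The fourth has a reaction energy in electronic energy between the minima at the two ends of the path at ωB97M-V/def2-TZVP//B3LYP-D3(BJ)/def2-SVP in the gas phase that comes to 7.3 kcal/mol.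

Now the shifts of the barrier, in the same order. As for dispersion, at B3LYP-D3(BJ)/def2-SVP, in electronic energy, the D3(BJ) dispersion term moves the barrier, counted from the minimum at the reactant end of the path, by 0.2 kcal/mol, which counts as about the same. For the third level, set against B3LYP-D3(BJ)/def2-SVP, M06-2X/def2-TZVP//B3LYP-D3(BJ)/def2-SVP lowers the barrier, counted from the minimum at the reactant end of the path, by 2.3 kcal/mol, both in electronic energy in the gas phase. For the fourth, set against B3LYP-D3(BJ)/def2-SVP, ωB97M-V/def2-TZVP//B3LYP-D3(BJ)/def2-SVP lowers the barrier, counted from the minimum at the reactant end of the path, by 3.6 kcal/mol, both in electronic energy in the gas phase.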